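Start with what the drawing shows. The open chain is `N/[N:5]=[C:6](O)\[C:9](N)=[CH:1]\N`, and it closes to `N[N:5]1[CH:1](N)[C:9](N)=[C:6]1O`. The four atoms that matter run in a row: C1, C9, C6, N5. C1 is a methine carbon at one end of the chain; it carries one hydrogen and an amino group. C9, next to it, carries a second amino group. C6 carries the hydroxyl group, and N5 at the other end of the row carries an amino group of its own, so there is a nitrogen-nitrogen bond hanging off the reacting nitrogen. Every one of the four reacting atoms bears a heteroatom substituent.

Now the bonds. C1-N5 forms, and that joins the two ends of the row, so a ring of four atoms closes. The other three changes run along the row. C9-C1 drops to a single bond. C6-C9 rises to a double bond. C6-N5 drops to a single bond. In the ring as drawn, C1 has four single bonds, and the one remaining double bond lies between the carbon with the amino group and the carbon with the hydroxyl group.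

Three things are open. How high is the climb to the four-membered ring? Where along the path does the transition state lie? And does the path hold any resting place between chain and ring?

Two conventions are needed to follow the path. On the energies, energies are given in electronic energy at B3LYP-D3(BJ)/def2-SVP in the gas phase, unless something else is named, and a barrier is counted from the minimum at the reactant end of the path. On the bonding, the bond orders are of Wiberg's kind, in the IAO basis and the charges are IAO charges.

The thing to watch throughout is the gap between the two chain ends, C1 and N5. How wide is it at the start of the stretch, and what has the molecule already paid there? The calculation gives this starting point: 1% into the stretch of the path in which the bonds change, the electronic energy at B3LYP-D3(BJ)/def2-SVP in the gas phase stands at 32.9 kcal/mol above the minimum at the reactant end of the path; C1-N5 is 2.57 Å long (bond order 0.10).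

Next comes the top of the profile. For the height of the climb, the calculation gives a barrier of 51.0 kcal/mol in electronic energy above the minimum at the reactant end of the path at B3LYP-D3(BJ)/def2-SVP in the gas phase. A second method on the same geometries gives a barrier of 50.5 kcal/mol in electronic energy above the minimum at the reactant end of the path at ωB97M-V/def2-TZVP//B3LYP-D3(BJ)/def2-SVP in the gas phase. As for the place of that summit, the transition state comes at 52% of the stretch of the path in which the bonds change. By the calculation's own yardstick, judged by how far the bond changes have come, the transition state is central. What does the new bond look like at the summit? There, 52% into the stretch of the path in which the bonds change, the electronic energy at B3LYP-D3(BJ)/def2-SVP in the gas phase stands at 51.0 kcal/mol above the minimum at the reactant end of the path; C1-N5 is 2.16 Å long (bond order 0.42). The calculation also marks the midpoint of the ring closure itself: C1-N5 is half changed at 55% of the stretch of the path in which the bonds change.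

On the question of a resting place between chain and ring, the path runs in one stage.

What remains is the far side of the summit, where the look again goes to the two chain ends and to the energy that the molecule still holds there. According to the calculation, 74% into the stretch of the path in which the bonds change, the electronic energy at B3LYP-D3(BJ)/def2-SVP in the gas phase stands at 46.5 kcal/mol above the minimum at the reactant end of the path; C1-N5 is 1.90 Å long (bond order 0.63).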